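`C[C:3]([CH:2]=[CH2:9])=[CH2:1].O=C1NC(=O)[CH:6]=[CH:8]1`

Picture somebody who is handed nothing but two drawn molecules and asked what will happen. The forecaster thought at once of a cycloaddition that would build a new ring in a single kinetic event. You can follow the drawing yourself. The open-chain molecule has four carbons in a row, C1, C3, C2 and C9, with a methyl group on C3. The cyclic imide has a carbon-carbon double bond, C8-C6, between its two carbonyl groups. To give the two molecules their names: partner A is `[CH2:9]=[CH:2][C:3](=[CH2:1])C`, which bears C1, C2, C3 and C9, and partner B is `O=C1[CH:8]=[CH:6]C(=O)N1`, which bears C6 and C8.

What has to happen to the bonds? C9-C8 forms and C1-C6 forms. C9-C2 drops to a single bond, C3-C1 drops to a single bond, and C8-C6 drops to a single bond. C2-C3 rises to a double bond. The product is `CC1=CC[C@@H]2C(=O)NC(=O)[C@@H]2C1`, in which a six-membered carbon ring shares an edge with the imide ring.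

Now the reasoning toward numbers. The forecaster reasoned that the two carbonyl groups would pull electron density away from the imide's alkene carbons, and that the methyl group would push density into the four-carbon chain. It reasoned that the imide is symmetric, so any difference between the two new bonds should come from the methyl group alone. The forecaster argued that the chain end next to the methyl-bearing carbon should be the more nucleophilic one, so its bond was expected to be the shorter of the two at the saddle point. Both new bonds were expected to be still long there. The forecaster assumed that the reaction would release a great deal of energy, so the saddle point should come while the molecules still look like reactants. On the barrier, the forecaster thought that the electronic part should be small, and that the entropy cost of joining two molecules into one ordered arrangement would add a great deal on top.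

What does the optimised saddle point look like? The reacting atoms form a ring of six, in the endo arrangement, and the structure has a single imaginary frequency of 416i cm-1. Start with the bond at the unsubstituted end of the chain, where you find C9-C8 measuring 2.32 Å at the transition state. On that distance, the forecast of 2.32 Å for C9-C8 came out exactly right, which counts as a hit. At the other end of the chain the geometry has C1-C6 measuring 2.26 Å. The forecast of 2.22 Å for C1-C6 came out 0.04 Å too short, which counts as a hit. Where do these two distances end up? The optimised product has C9-C8 measuring 1.54 Å at the product end of the path and C1-C6 measuring 1.54 Å.

How far have the bonds come in electronic terms? You need a convention here: bond orders are Wiberg bond orders in the IAO basis and charges are IAO charges, at B3LYP-D3(BJ)/def2-SVP. With that in hand, C9-C8 has made 29% of its change in bond order at the transition state, and C1-C6 has made 32% of its change in bond order. In the calculation, on average the two forming bonds stand at 30% of their change in bond order. As to where on the path the saddle point lies, the blind forecast that the transition state would be early holds: the transition state is early.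

Does charge move between the two molecules? By the same analysis, partner A has given up 0.17 e of charge at the transition state, and partner B has taken up 0.17 e of charge at the transition state.

How high is the climb? Fix the terms before any energy is quoted: unless something else is named, an energy here is a free energy (low modes after Grimme, 1 M) at ωB97M-V/def2-TZVP on geometries from B3LYP-D3(BJ)/def2-SVP in the gas phase, and a barrier is counted from the separated molecules. Look at what it costs to bend each molecule into its shape at the saddle point. There the 19.2 kcal/mol of electronic energy to distort partner A, the 7.4 kcal/mol of electronic energy to distort partner B and the electronic interaction energy of -21.8 kcal/mol between them add up to the barrier of 4.8 kcal/mol in electronic energy above the separated molecules at B3LYP-D3(BJ)/def2-SVP in the gas phase.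

That leaves the free energy. What lies on the far side of the saddle point? The computed path ends in a reaction energy of -34.2 kcal/mol in free energy (low modes after Grimme, 1 M) between the separate, relaxed molecules of the two sides at ωB97M-V/def2-TZVP//B3LYP-D3(BJ)/def2-SVP in the gas phase. And the climb itself? For it the calculation finds a barrier in free energy (low modes after Grimme, 1 M) above the separated molecules at ωB97M-V/def2-TZVP//B3LYP-D3(BJ)/def2-SVP in the gas phase that comes to 24.7 kcal/mol. Set against that number, the blind forecast of 24.5 kcal/mol for the barrier in free energy (low modes after Grimme, 1 M) above the separated molecules at ωB97M-V/def2-TZVP//B3LYP-D3(BJ)/def2-SVP in the gas phase came out 0.2 kcal/mol too low, which counts as a hit.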